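`O=[C:8]=[CH:1]F.C[Si](C)(C)CC[CH:6]=[O:7]>>C[Si](C)(C)CC[C@@H:6]1[C@H:1](F)[C:8](=O)[O:7]1`

`O=[C:8]=[CH:1]Br.C[Si](C)(C)CC[CH:6]=[O:7]>>C[Si](C)(C)CC[C@H:6]1[C@@H:1](Br)[C:8](=O)[O:7]1`

As drawn, from left to right, either reaction is a [2+2] cycloaddition of a ketene with a carbonyl compound to a beta-lactone.

Both reactions use the same aldehyde, `C[Si](C)(C)CC[CH:6]=[O:7]`, in which two methylene groups separate a trimethylsilyl group from the carbonyl carbon C6; O7 is the carbonyl oxygen. The other molecule in each reaction is a ketene carrying one substituent. Its central carbon C8 is double-bonded to an oxygen and to the terminal carbon C1, and C1 carries one hydrogen and a halogen. In both members two bonds form: C1-C6 joins the ketene terminus to the aldehyde carbon, and C8-O7 joins the central ketene carbon to the aldehyde oxygen. No bond is drawn as breaking. C1-C8 drops to a single bond, and C6-O7 drops to a single bond. The one group that is changed stands directly on C1, an atom that gains a bond: it is fluorine in the fluoro member and bromine in the bromo member. Each product contains a four-membered ring. The ring runs from C1 through C8, O7 and C6 back to C1, with C8 as the lactone carbonyl carbon. C1 bears the halogen and a hydrogen, and C6 bears a hydrogen and the silyl-substituted chain.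

The energies at both levels rest on the geometries optimised at B3LYP-D3(BJ)/def2-SVP; electronic energy and the gas phase hold for every barrier here; a barrier means, for both members, the height above the separated molecules; two barriers that lie 1.0 kcal/mol or less apart count as too close to call.

For the fluoro member the barrier at B3LYP/def2-SVP is 11.9 kcal/mol, for the bromo member it is 20.0 kcal/mol; the fluoro member's is the lower by 8.1 kcal/mol.

The barriers at B3LYP-D3(BJ)/def2-SVP are 8.5 kcal/mol for the fluoro member and 13.3 kcal/mol for the bromo member, a gap of 4.8 kcal/mol with the fluoro member as the lower.

The change from B3LYP/def2-SVP to B3LYP-D3(BJ)/def2-SVP moves the fluoro member's barrier by -3.4 kcal/mol and the bromo member's by -6.7 kcal/mol; the bromo member's barrier less the fluoro member's makes a gap of +8.1 kcal/mol before the change and of +4.8 kcal/mol after, a move of 3.3 kcal/mol.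

Across 461 counted pairs of 357 reactions in this class, the sizes of the moves have these medians: 5.6 kcal/mol for a barrier, 0.7 kcal/mol for a gap; for eight of ten gaps the move is 1.4 kcal/mol or less; where the gap is called at B3LYP/def2-SVP, in 356 pairs, the order holds at B3LYP-D3(BJ)/def2-SVP in 318, turns in 1 and is too close to call in 37; this pair is one of those counted.

As for a further pair of this class, the gap at B3LYP-D3(BJ)/def2-SVP is usually found within 1.4 kcal/mol of the gap at B3LYP/def2-SVP; a single barrier is another matter: its median move, 5.6 kcal/mol, is at least twice the gap's, 0.7 kcal/mol; how true either level is lies outside these numbers.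

This pair's own move of the gap, 3.3 kcal/mol, lies beyond the 1.4 kcal/mol of eight in ten; and the order stands: the lower barrier is the fluoro member's at B3LYP/def2-SVP and at B3LYP-D3(BJ)/def2-SVP.

How often such an estimate holds was counted on some computed cases of the class; for further cases it may hold less often.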